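`C=C[C:7]#[N+:8][O-:3].C/[CH:1]=[N:9]/C`

Look at the ring of five reacting atoms that this step passes through at its saddle point: C7, N8, O3, C1 and N9. Here is the reaction that brings them into that ring: `C=C[C:7]#[N+:8][O-:3].C/[CH:1]=[N:9]/C>>C=C[C:7]1=[N:8][O:3][C@H:1](C)[N:9]1C`. On the left you have two molecules. The one written `C=C[C:7]#[N+:8][O-:3]` holds three of the five atoms in a row: C7, N8 and O3. C7 is triply bonded to N8, N8 carries a formal positive charge, and O3, bonded to N8 alone, carries a formal negative charge. The other molecule, `C/[CH:1]=[N:9]/C`, holds the remaining two atoms, C1 and N9, joined by a double bond. On the right you have one molecule, `C=CC1=NO[C@H](C)N1C`.

The step drawn here, read from left to right, is a 1,3-dipolar cycloaddition of a nitrile oxide to an imine.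

What do the drawn structures ask of you? Start at the ends of the row of three atoms. Which atom does C7 meet? It meets N9, and C7-N9 forms. Which atom does O3 meet? It meets C1, and O3-C1 forms. Two bonds form, then, and you can walk round the product's ring: from C7 to N8, on to O3, on to C1, on to N9, and back to C7.

Does any pair of atoms come apart? Check each old neighbour, and you will see that every one stays attached. The change lies in the bonds between them. C7-N8, drawn triple in the nitrile oxide, stands as a double bond in the product. N9-C1, drawn double in the imine, drops to a single bond. The formal charges on N8 and O3 are gone on the right.

Now, what do the reacting atoms carry? C7 bears a vinyl group, whose carbon-carbon double bond stands right next to C7 and is drawn unchanged on both sides. C1 bears a methyl group and one hydrogen. N9 bears a methyl group of its own. N8 and O3 bear no group at all. In the imine, the double bond is drawn with a defined geometry, and in the product, C1 is drawn with a defined configuration.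

A bond's progress is the share made of its change in Wiberg bond order from end to end of the path; the energies, electronic, in the gas phase, at B3LYP-D3(BJ)/def2-SVP, count from the complex of the two partners. 13.7 kcal/mol is the barrier, -29.8 kcal/mol the reaction energy. At the saddle point C7-N9 measures 2.03 Å (bond order 0.33) and O3-C1 measures 2.52 Å (bond order 0.14). There the two forming bonds have come 22% of their way on the mean; in its class, 49 steps computed alike, the median is 24% and eight of ten lie between 20% and 27%: this step lies inside that span. These steps split at their median reaction energy, -33.2 kcal/mol: the more downhill half has its saddle points at a median of 23%, the other half at 25%: in this class the bonds have come less far at the saddle points of the more downhill steps; this step is of the less downhill half. Taken class by class, 167 classes computed alike: the classes' saddle points lie at a median of 26% in the third with the most downhill median reaction energies (-107.9 kcal/mol to -35.0 kcal/mol), 39% in the middle third, 51% in the third at the uphill end (-7.8 kcal/mol to +38.4 kcal/mol); this step's class, at -33.2 kcal/mol, belongs to the middle third; for related steps textbooks know this direction, the more downhill the earlier the saddle point, as the Hammond postulate. A next step of this step's class has 4 points to allow for around the class's median: eight of ten or more of its steps keep within that; less far the more downhill that next step is.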